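Looking at `C[C:1](/[N:4]=[CH:6]/C)=[CH2:2]` and at `C[C:1](=[N+:4]=[C-:6]C)[CH3:2]`, the forecaster thought of a hydrogen that wanders along the chain. H6 sits on the imine carbon C6, and the chain runs from C6 over N4 and C1 to the methylene end C2. As drawn, C6-H6 breaks and C2-H6 forms, and nothing else is made or cut. The forecaster reasoned that the hydrogen would have to bridge the two ends of this four-atom chain. It reasoned that such a cyclic arrangement would force a strongly bent array of carbon, hydrogen and carbon. It argued as well, mistakenly, that a shift of this type should not count as an allowed pericyclic process; with the nitrogen lone pair taking part, such a shift is thermally allowed. To the forecaster both points spoke for a costly passage.

Then it turned to the product. We can read off the drawing that the reactant carries no formal charge, while the product has a positive nitrogen N4 next to a negative carbon C6. The forecaster judged that the methyl groups could not make this dipole competitive with the neutral isomer. It concluded that the step would cost energy overall and that this penalty should come on top of the barrier. From that it inferred that the transition state should look like the product. The forecaster pictured the hydrogen shifted toward C2, and it expected the old bond to be stretched beyond the new one.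

Now we go to the whiteboard's other side and put up the computed saddle point. We start with the geometry around H6. In the reactant minimum the calculation has a C6-H6 distance of 1.11 Å at the reactant end of the path. For the new bond, the optimised saddle point has a C2-H6 distance of 1.36 Å at the transition state. On this distance, the forecast of 1.38 Å for C2-H6 was 0.02 Å too long, which counts as a hit. The old bond comes next, and here we find a C6-H6 distance of 1.57 Å. The forecast of 1.46 Å for C6-H6 was 0.11 Å too short, which counts as a hit.

How does the hydrogen move through this point? The vibrational analysis gives a single imaginary frequency of 1431i cm-1. Within that motion, of the stretching of the two forming and breaking bonds in the imaginary mode, C2-H6 makes up 48%, and of the stretching of the two forming and breaking bonds in the imaginary mode, C6-H6 makes up 52%.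

Before we ask how far the two bonds have come, a word on terms: by bond order is meant the Wiberg bond order in the IAO basis, by charge the IAO charge, at B3LYP-D3(BJ)/def2-SVP. The forming bond shows a bond order of 0.55 for C2-H6 at the transition state, and the breaking one a bond order of 0.38 for C6-H6. Measured against their end values, C2-H6 has covered 57% of the way to its product bond order, and C6-H6 has covered 58% of the way to its product bond order. On average the two forming and breaking bonds stand at 57% of their change in bond order. As to where on the path this saddle point lies, the blind forecast that the transition state would be late does not hold: this is a central transition state.

What remains is the height. For the energies we fix the convention once: what follows is electronic energy at ωB97M-V/def2-TZVP on geometries from B3LYP-D3(BJ)/def2-SVP in the gas phase wherever nothing else is named, with each barrier counted from the minimum at the reactant end of the path. Between the two ends the calculation yields a reaction energy in electronic energy between the minima at the two ends of the path at ωB97M-V/def2-TZVP//B3LYP-D3(BJ)/def2-SVP in the gas phase that comes to 28.4 kcal/mol. The climb to the saddle point comes out as a barrier in electronic energy above the minimum at the reactant end of the path at ωB97M-V/def2-TZVP//B3LYP-D3(BJ)/def2-SVP in the gas phase that comes to 57.2 kcal/mol. Against that value, the blind forecast of 60.0 kcal/mol for the barrier in electronic energy above the minimum at the reactant end of the path at ωB97M-V/def2-TZVP//B3LYP-D3(BJ)/def2-SVP in the gas phase was 2.8 kcal/mol too high.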